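Take the bonds that have to be made and broken, label by label, in this reaction: `COc1ccc([C:3]2=[C:7](C#N)[C@@H:2]3O[C@H:1]2[CH:6]=[CH:8]3)cc1>>COc1ccc(-[c:3]2[c:7](C#N)[cH:2]o[cH:1]2)cc1.[CH:8]#[CH:6]`. The step drawn here, read from left to right, is a retro-Diels-Alder loss of an alkyne from a 7-oxanorbornadiene to a furan. Two bonds break, C2-C8 and C1-C6, and no two atoms that stand apart in the reactant become bonded. Every other change is one of bond order among atoms already joined. The reactant is a bicycle with C1 and C2 as its bridgeheads, each carrying one hydrogen and each bonded to the same ring oxygen. Three bridges run between C1 and C2: that oxygen, the pair C6 and C8, and the pair C3 and C7. C6 and C8 each carry one hydrogen, and C6-C8 is drawn as a double bond. C1 is bonded to C6 and C3; C2 is bonded to C8 and C7. The other double bond of the bicycle, C7-C3, is substituted at both ends: C3 carries a phenyl ring with a methoxy group para to the link, and C7 carries a cyano group. When C2-C8 and C1-C6 break, C6 and C8 leave as acetylene: C6-C8 goes from a double to a triple bond, and each of its carbons keeps its hydrogen. In the five-membered ring that stays, C2-C7 rises to a double bond, C3-C1 rises to a double bond and C7-C3 drops to a single bond. This ring is now a furan: C1 and C2 flank the oxygen and bear one hydrogen each, and the cyano group on C7 and the methoxyphenyl ring on C3 stand on neighbouring carbons. Barriers from the reactant at its lowest located minimum, in electronic energy, in the gas phase, on geometries optimised at B3LYP-D3(BJ)/def2-SVP. +3.3 kcal/mol: by so much this step's barrier moves from M06-2X/def2-TZVP, 40.7 kcal/mol, to ωB97M-V/def2-TZVP, 44.0 kcal/mol. Eight of ten of the 153 steps of its class computed alike show a move between +3.4 kcal/mol and +4.3 kcal/mol, with a median of +3.8 kcal/mol: this step lies under the lower end of that span. A next step of this class computed alike: its barrier at M06-2X/def2-TZVP plus the class's median, give or take 0.5 kcal/mol, is what to expect at ωB97M-V/def2-TZVP: it held in eight of ten or more of these steps. Tried on this step: 44.5 kcal/mol expected, 44.0 kcal/mol found at ωB97M-V/def2-TZVP: off by 0.5 kcal/mol, inside the allowance.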